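`C[C@:9]1(c2ccc(C#N)cc2)[CH:1]=[CH:6][O:8]1>>C/[C:9](c1ccc(C#N)cc1)=[CH:1]/[CH:6]=[O:8]`

`C[C@@:9]1(C(F)F)[CH:1]=[CH:6][O:8]1>>C/[C:9](C(F)F)=[CH:1]/[CH:6]=[O:8]`

One class holds both reactions shown: taken from left to right as drawn, either one is a four-electron ring opening of a 2H-oxete.

One group separates the two reactions: C9 bears a 4-cyanophenyl group in the 4-cyanophenyl member and a difluoromethyl group in the difluoromethyl member. On the left-hand side of each reaction stands a four-membered ring of C9, C1, C6 and O8, in which C9 also carries a methyl group, C1 and C6 are joined by a double bond, and O8 links C6 to C9. On the right-hand side stands an open chain, C9, C1, C6, O8 in that sequence, which ends in an aldehyde with O8 as its carbonyl oxygen. The same bonds change in both members. O8-C9 breaks, which opens the ring. C1-C9 rises to a double bond, O8-C6 rises to a double bond, and C6-C1 drops to a single bond. The changed group is bonded directly to C9 on both sides, and so it sits on an atom whose bonds change. In the 4-cyanophenyl member a benzene ring carbon is the point of attachment, with the cyano group at the para position of that ring; in the difluoromethyl member it is the carbon that holds the two fluorine atoms.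

The reaction energies compared are electronic ones, from the single level B3LYP-D3(BJ)/def2-SVP; structures are not part of the comparison: reactants and products are the gas-phase ones in both media; for both members the reaction energy is taken between the reactant and the product, each at its lowest located minimum, right-hand side less left-hand side; reaction energies are ranked with their signs, the more negative being the lower, and not ranked at 1.0 kcal/mol or less apart.

The 4-cyanophenyl member's reaction energy in the gas phase amounts to -27.5 kcal/mol, the difluoromethyl member's to -24.9 kcal/mol, so that the 4-cyanophenyl member lies 2.6 kcal/mol lower.

Taken in a conductor-like polarizable continuum model of toluene, the reaction energy is -28.7 kcal/mol in the 4-cyanophenyl member's case and -25.2 kcal/mol in the difluoromethyl member's; the 4-cyanophenyl member's reaction energy is the lower of the two, by 3.5 kcal/mol.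

Subtracting the 4-cyanophenyl member's reaction energy from the difluoromethyl member's gives the energy of a formal exchange: the difluoromethyl member's reaction forwards, the 4-cyanophenyl member's backwards.

The step from the gas phase to the conductor-like model of toluene changes the reaction energy of the 4-cyanophenyl member by -1.2 kcal/mol and that of the difluoromethyl member by -0.3 kcal/mol; the difference was +2.6 kcal/mol and becomes +3.5 kcal/mol: a change of 0.9 kcal/mol.

For 367 counted pairs from 263 reactions of the class, this change of medium shifts a reaction energy by 0.5 kcal/mol and the difference within a pair by 0.3 kcal/mol, median sizes; in eight pairs out of ten the difference changes by at most 0.6 kcal/mol; of 302 pairs with a lower member in the gas phase, that member is still the lower in the conductor-like model of toluene in 294, the other one in none, and the call is too close in 8; this pair was itself counted for the class.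

On a further pair from this class, take the difference in the conductor-like model of toluene to be its value in the gas phase: within 0.6 kcal/mol of that value eight times out of ten; the ranking is kept in 294 of 302 ranked pairs; a difference changes by 0.3 kcal/mol in the median, a reaction energy on its own shifts by 0.5 kcal/mol: more, though not twice as much; whether the continuum model is right in itself, these counts do not say.

This pair's own difference changes by 0.9 kcal/mol between the two settings, outside the rule's 0.6 kcal/mol; the 4-cyanophenyl member stays the lower member, in the gas phase and in the conductor-like model of toluene.

How often such an estimate holds was counted on some computed cases of the class; for further cases it may hold less often.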